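`c1ccc([C@@H:7]2[CH:2]=[CH:4][CH:9]=[CH:8]2)cc1`

Notes to self on the hydrogen shift in substituted cyclopentadienes. Start from what is drawn. Every member is a five-membered carbon ring with one saturated carbon, C7, and two double bonds. C7 carries the migrating hydrogen H7 and, on the same atom, the one group that varies. The ring neighbours of C7 are C2 and C8, and both are plain ring carbons with one hydrogen each. C4 and C9 complete the ring. The varied group therefore sits directly on one of the two reacting carbons and one bond away from the other.

The phenyl member written out is `c1ccc([C@@H:7]2[CH:2]=[CH:4][CH:9]=[CH:8]2)cc1>>c1ccc([C:7]2=[CH:2][CH:4]=[CH:9][CH2:8]2)cc1`. H7-C7 breaks and H7-C8 forms. Around the ring, C7-C2 rises to a double bond and C2-C4 drops to a single bond. C4-C9 rises to a double bond and C9-C8 drops to a single bond. In the product the saturated carbon is C8, and the varied group stands on a double-bonded carbon. This list of bonds is shared by all five members.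

What differs is only the group on C7. The reactants are `[CH:4]1=[CH:2][CH:7](c2ccccc2)[CH:8]=[CH:9]1` for phenyl, `F[CH:7]1[CH:2]=[CH:4][CH:9]=[CH:8]1` for fluoro, `CC[CH:7]1[CH:2]=[CH:4][CH:9]=[CH:8]1` for ethyl, `FC(F)(F)[CH:7]1[CH:2]=[CH:4][CH:9]=[CH:8]1` for trifluoromethyl and `N#C[CH:7]1[CH:2]=[CH:4][CH:9]=[CH:8]1` for cyano. Grouping by the atom bound to C7: in four members it is a carbon, in the fluoro member it is the halogen itself. Among the carbon-bound groups, phenyl and cyano bring multiple bonds of their own right next to C7. Ethyl and trifluoromethyl attach through a saturated carbon.

Now what one would expect from the structures alone. The forecaster pictured H7 bridging C7 and C8 at the saddle point, with C7 flattening and the ring carbons sharing a delocalized electron system. It reasoned that a group able to conjugate with that system should stabilize the saddle point. The forecaster thought the cyano group would do this best, and it expected that group also to weaken the bond from C7 to H7. The forecaster reasoned that phenyl would act in the same way with somewhat poorer overlap, so it expected phenyl next after cyano. Ethyl was thought to be the neutral reference in the middle. The forecaster argued that the trifluoromethyl group could only pull electrons through the single bonds and would slightly disfavour the flattening of C7, so its barrier should come out above that of ethyl. The forecaster judged fluorine the worst case, a substituent that should prefer a pyramidal carbon. It reasoned that the lone pairs of fluorine would repel the delocalized ring electrons.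

Before any energy, the conventions: the level is ωB97M-V/def2-TZVP//B3LYP-D3(BJ)/def2-SVP in the gas phase and the energies are given in electronic energy, unless something else is named; a barrier is counted from the reactant at its lowest located minimum. On the ordering of the five barriers, the blind forecast that the barriers would rise in the order the cyano member, the phenyl member, the ethyl member, the trifluoromethyl member and the fluoro member holds as far as the calculation tells them apart: in rising order of the barrier in electronic energy above the reactant at its lowest located minimum at ωB97M-V/def2-TZVP//B3LYP-D3(BJ)/def2-SVP in the gas phase: the phenyl member, 24.0 kcal/mol, and the cyano member, 24.7 kcal/mol, and the ethyl member, 24.7 kcal/mol, about the same; the fluoro member, 27.1 kcal/mol, and the trifluoromethyl member, 28.0 kcal/mol, about the same. The spread across the members comes out as a range of 4.0 kcal/mol between the lowest and the highest value of the barrier in electronic energy above the reactant at its lowest located minimum at ωB97M-V/def2-TZVP//B3LYP-D3(BJ)/def2-SVP in the gas phase in the series.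

Next question: what do the reaction energies look like, member by member? For phenyl the calculation gives a reaction energy of -5.0 kcal/mol in electronic energy between the separate, relaxed molecules of the two sides at ωB97M-V/def2-TZVP//B3LYP-D3(BJ)/def2-SVP in the gas phase for the phenyl member. Fluoro has a reaction energy of -5.3 kcal/mol in electronic energy between the separate, relaxed molecules of the two sides at ωB97M-V/def2-TZVP//B3LYP-D3(BJ)/def2-SVP in the gas phase for the fluoro member. Ethyl shows a reaction energy of -3.0 kcal/mol in electronic energy between the separate, relaxed molecules of the two sides at ωB97M-V/def2-TZVP//B3LYP-D3(BJ)/def2-SVP in the gas phase for the ethyl member. The computed value for the fourth is a reaction energy of -1.4 kcal/mol in electronic energy between the separate, relaxed molecules of the two sides at ωB97M-V/def2-TZVP//B3LYP-D3(BJ)/def2-SVP in the gas phase for the trifluoromethyl member. Cyano comes with a reaction energy of -6.1 kcal/mol in electronic energy between the separate, relaxed molecules of the two sides at ωB97M-V/def2-TZVP//B3LYP-D3(BJ)/def2-SVP in the gas phase for the cyano member.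

Then the position of H7 between its two carbons at the saddle point. In the optimised structures, H7-C7 at the transition state of the phenyl member, 1.29 Å, is shorter than H7-C8, 1.34 Å, and H7-C7 at the transition state of the cyano member, 1.29 Å, is shorter than H7-C8, 1.34 Å. Likewise H7-C7 at the transition state of the fluoro member, 1.31 Å, is shorter than H7-C8, 1.35 Å. For the two groups attached through a saturated carbon, H7-C8 at the transition state of the ethyl member, 1.32 Å, and H7-C7, 1.31 Å, are about the same, and H7-C8 at the transition state of the trifluoromethyl member, 1.32 Å, and H7-C7, 1.32 Å, are about the same.

How far has the bonding changed there? One convention is needed: bond orders are Wiberg bond orders in the IAO basis, at B3LYP-D3(BJ)/def2-SVP. By that count, the two forming and breaking bonds have made 47% of their change in bond order on average at the transition state of the phenyl member, and the two forming and breaking bonds have made 46% of their change in bond order on average at the transition state of the cyano member. For fluoro, the two forming and breaking bonds have made 47% of their change in bond order on average at the transition state of the fluoro member. For ethyl, the two forming and breaking bonds have made 49% of their change in bond order on average at the transition state of the ethyl member, and H7-C7 and H7-C8 are about equally far along at the transition state of the ethyl member. In the remaining case the two forming and breaking bonds have made 50% of their change in bond order on average at the transition state of the trifluoromethyl member, and at the transition state of the trifluoromethyl member, H7-C7 and H7-C8 are about equally far along.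

How evenly do all the changing bonds move? Phenyl has a synchronicity of 0.94 at the transition state of the phenyl member, and ethyl has a synchronicity of 0.95 at the transition state of the ethyl member. Across the whole set, the transition state is central in all five members.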